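In `N/N=[CH:1]/[C:8](=[C:9]=[O:5])[NH2:7]>>N/N=[CH:1]/[C:9](=[O:5])[C-:8]=[NH2+:7]` the bond C1-C9 has to be made and the bond C8-C1 has to be broken. By its class are meant the steps of two public data sets, computed anew, that share its pattern of bonds formed, broken and changed in order between the same elements.

What is the reactant? It is a ketene: C9 carries O5 and is joined by a double bond to C8. C9 bears no hydrogen and no group beyond these two atoms. C8 carries the amino group of N7 and also C1. C1 is the carbon of a hydrazone: it bears one hydrogen and a double bond to a nitrogen, and that nitrogen bears a terminal amino group. No atom of the reactant carries a formal charge, and the molecule as drawn has no ring.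

What kind of step is it? One molecule stands on each side of the arrow, with the same atoms in each. No hydrogen changes its atom.

Which atom changes its partner? C1 does: it is bonded to C8 in the reactant and to C9 in the product. The hydrazone unit on C1 is drawn the same on both sides.

What happens to the remaining bonds of the reacting atoms? C8-C9 drops to a single bond. C8-N7 rises to a double bond. C9-O5 is drawn double on both sides.

What is there to say of the saddle point? Three of the five labelled atoms form a ring there, and a bond that changes lies outside that ring.

What is new in the product? C9 is now a carbonyl carbon bearing O5, C1 and C8. C8 bears N7 and C9, has no hydrogen, and carries a formal negative charge. N7 has two hydrogens and carries a formal positive charge.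

The geometries come from B3LYP-D3(BJ)/def2-SVP; the barriers, electronic energies in the gas phase, count from the minimum at the reactant end of the path. +0.3 kcal/mol: by so much this step's barrier moves from M06-2X/def2-TZVP, 46.9 kcal/mol, to ωB97M-V/def2-TZVP, 47.2 kcal/mol. That move has a median of -0.3 kcal/mol in its class (116 steps computed alike) and runs from -1.1 kcal/mol to +0.6 kcal/mol in eight of ten: this step lies inside that span. A small median move, -0.3 kcal/mol: what counts on a next step of this class computed alike is the allowance, 0.9 kcal/mol around the barrier at M06-2X/def2-TZVP with the median added: it held in eight of ten or more of these steps. This step's own sum, 46.6 kcal/mol, misses its barrier at ωB97M-V/def2-TZVP by 0.6 kcal/mol: within the allowance; without the median added the miss is 0.3 kcal/mol; this step is itself among the 116 steps counted.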